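Let us begin with the ring of five reacting atoms in which the bonds change, and put the whole reaction on the board: `CS(=O)(=O)[N:6]=[N+:7]=[N-:4].CO/[CH:2]=[CH:1]/[N+](=O)[O-]>>CO[C@H:2]1[N:6](S(C)(=O)=O)[N:7]=[N:4][C@@H:1]1[N+](=O)[O-]`. We read along the azide chain. N6 carries the methanesulfonyl group, N7 stands in the middle, and N4 is the terminal atom. The partner is an alkene, with the methoxy group on C2 and the nitro group on C1. Two bonds form: N6-C2 closes one side of the ring, and N4-C1 closes the other. As drawn, N6-N7 drops to a single bond, and C2-C1 drops to a single bond. The product carries a five-membered ring made of N6, N7, N4, C1 and C2, and each substituent stays on the atom where it began.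

As drawn, from left to right, this step is a 1,3-dipolar cycloaddition of an azide to an alkene.

What do we want to ask of this step? How high does its saddle point stand above the two molecules apart? Does that height stay the same when we change the method on the same geometries? What does a solvent continuum do to it? And where does the path end, measured from where it starts? The barrier of one saddle point can be quoted as several numbers, all of them correct, so we fix our terms now.

What follows is electronic energy at ωB97M-V/def2-TZVP on geometries from B3LYP-D3(BJ)/def2-SVP in the gas phase, with each barrier counted from the separated molecules, wherever nothing else is named. For this step the calculation finds a barrier of 16.6 kcal/mol at ωB97M-V/def2-TZVP//B3LYP-D3(BJ)/def2-SVP in the gas phase, in electronic energy, above the separated molecules.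

Now we hold the structures still and change only the method that prices them. On the geometries optimised at B3LYP-D3(BJ)/def2-SVP, the saddle point's and those of the minima on both sides, the barrier in electronic energy above the separated molecules in the gas phase comes to 9.6 kcal/mol at B3LYP-D3(BJ)/def2-SVP, 13.8 kcal/mol at M06-2X/6-31G(d), 19.7 kcal/mol at ωB97X-D/def2-TZVP and 16.6 kcal/mol at ωB97M-V/def2-TZVP. Let us set two of these against the method that produced the geometries. Set against B3LYP-D3(BJ)/def2-SVP, M06-2X/6-31G(d)//B3LYP-D3(BJ)/def2-SVP raises the barrier, counted from the separated molecules, by 4.2 kcal/mol; both barriers are in electronic energy in the gas phase. The comparison continues: set against B3LYP-D3(BJ)/def2-SVP, ωB97X-D/def2-TZVP//B3LYP-D3(BJ)/def2-SVP raises the barrier, counted from the separated molecules, by 10.1 kcal/mol; both barriers are in electronic energy in the gas phase.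

Last comes the surrounding medium. We start with the first solvent: going from the gas phase to a conductor-like polarizable continuum model of acetonitrile at B3LYP-D3(BJ)/def2-SVP, in electronic energy, raises the barrier, counted from the separated molecules, by 4.6 kcal/mol. Its other model comes next: going from the gas phase to the SMD (solvation model based on density) continuum model of acetonitrile at B3LYP-D3(BJ)/def2-SVP, in electronic energy, raises the barrier, counted from the separated molecules, by 2.8 kcal/mol. Now we turn to the second solvent: going from the gas phase to a conductor-like polarizable continuum model of toluene at B3LYP-D3(BJ)/def2-SVP, in electronic energy, raises the barrier, counted from the separated molecules, by 2.5 kcal/mol. Its other model completes the set: going from the gas phase to the SMD (solvation model based on density) continuum model of toluene at B3LYP-D3(BJ)/def2-SVP, in electronic energy, raises the barrier, counted from the separated molecules, by 1.1 kcal/mol.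

That leaves the far end of the path, where the ring stands closed. The step carries a -9.5 kcal/mol reaction energy at B3LYP-D3(BJ)/def2-SVP in the gas phase, in electronic energy, between the minima at the two ends of the path. The same step carries a -17.4 kcal/mol reaction energy at ωB97M-V/def2-TZVP//B3LYP-D3(BJ)/def2-SVP in the gas phase, in electronic energy, between the minima at the two ends of the path.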